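`COC(=O)C[N+:1](=[CH2:6])[O-:8].FC(F)[C:5]#[CH:3]>>COC(=O)C[N:1]1[CH2:6][C:5](C(F)F)=[CH:3][O:8]1`

`C1CC1[N+:1](=[CH2:6])[O-:8].FC(F)[C:5]#[CH:3]>>FC(F)[C:5]1=[CH:3][O:8][N:1](C2CC2)[CH2:6]1`

Taken from left to right as drawn, the one reaction is a 1,3-dipolar cycloaddition of a nitrone to an alkyne and so is the other.

In both reactions the left-hand side holds the same alkyne, with a difluoromethyl group on C5 and a hydrogen on C3, and a nitrone in which N1 bears a double bond to the methylene carbon C6, a single bond to O8 and one other substituent. N1 carries the positive formal charge and O8 the negative one. The right-hand side of each reaction is one molecule, a five-membered ring running from N1 through C6, C5, C3 and O8 back to N1. This ring has two bonds that the left-hand side lacks: C6-C5 and O8-C3. C6-N1 drops to a single bond, C5-C3 is a triple bond on the left-hand side and a double bond in the ring, and the two formal charges are gone. The one group that is changed is the other substituent on N1. In the (methoxycarbonyl)methyl member it is a methylene carbon carrying a methyl ester; in the cyclopropyl member it is a three-membered carbon ring. On both sides the group stands directly on N1, an atom whose bonds change, and in the (methoxycarbonyl)methyl member the ester carbonyl lies one carbon further off.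

Two reaction energies within 1.0 kcal/mol of each other are too close to call; otherwise the more negative one is named as the lower; the reaction energies compared come from the single level B3LYP-D3(BJ)/def2-SVP, for the gas phase; the structures of reactants and products were optimised once, at B3LYP-D3(BJ)/def2-SVP, and their harmonic frequencies come from that level too; a reaction energy is, for both members, the difference between the separate, relaxed molecules of the two sides, left-hand side subtracted from right-hand side; in the free energies the temperature is 298.15 K and each molecule is an ideal gas at 1 atm; two molecules end as one in both reactions: translation and rotation are given up for vibration, a loss of entropy that the free energy counts and the electronic energy does not.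

In electronic energy the (methoxycarbonyl)methyl member shows a reaction energy of -60.7 kcal/mol, the cyclopropyl member one of -56.4 kcal/mol; the (methoxycarbonyl)methyl member's reaction energy is the lower of the two, by 4.3 kcal/mol.

In free energy the reaction energy of the (methoxycarbonyl)methyl member is -42.2 kcal/mol and that of the cyclopropyl member -39.8 kcal/mol, so that the (methoxycarbonyl)methyl member lies 2.4 kcal/mol lower.

The difference, the cyclopropyl member's reaction energy less the (methoxycarbonyl)methyl member's, is itself a reaction energy: that of a formal exchange, the cyclopropyl member's reaction run forwards and the (methoxycarbonyl)methyl member's run backwards.

On going from electronic energy to free energy the reaction energy of the (methoxycarbonyl)methyl member shifts by +18.5 kcal/mol, the one of the cyclopropyl member by +16.6 kcal/mol; the difference was +4.3 kcal/mol and becomes +2.4 kcal/mol: a change of 1.9 kcal/mol.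

Within the class (299 counted pairs from 305 reactions), 0.5 kcal/mol is the median size of a difference's change, 16.8 kcal/mol that of a reaction energy's shift; in eight pairs out of ten the change is 1.1 kcal/mol or less; for the 191 pairs that can be ranked in electronic energy, the ranking in free energy is the same in 175, reversed in none and too close to call in 16; this pair is part of that count.

For a pair of the class that was not counted, the difference in electronic energy is kept as the estimate in free energy, with 1.1 kcal/mol either way covering eight cases out of ten; the ranking is kept in 175 of 191 ranked pairs; one reaction energy alone shifts by 16.8 kcal/mol in the median, at least double the 0.5 kcal/mol of a difference; what is measured is the change of the kind of energy, not the error of the harmonic treatment.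

For this pair the rule is off by 1.9 kcal/mol, a miss outside the 1.1 kcal/mol that covers eight pairs in ten; and the (methoxycarbonyl)methyl member keeps the lower reaction energy from electronic energy to free energy.

How often such an estimate holds was counted on some computed cases of the class; for further cases it may hold less often.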